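`CCC/[C:2](C)=[S+:8]/[O-:4].c1coc(C[C:3]#[CH:9])n1>>CCC[C@@:2]1(C)[S:8][O:4][C:3](Cc2ncco2)=[CH:9]1`

`CCC/[C:2](C)=[S+:8]/[O-:4].FC(F)(F)OC[C:3]#[CH:9]>>CCC[C@:2]1(C)[S:8][O:4][C:3](COC(F)(F)F)=[CH:9]1`

Each of the two reactions drawn here, read from left to right, is a 1,3-dipolar cycloaddition of a sulfine (a thiocarbonyl oxide) to an alkyne.

The sulfine is the same in the oxazol-2-yl member and the trifluoromethoxy member: C2 carries a methyl and a propyl group and is double-bonded to S8, which bears a formal positive charge and is bonded to O4, which bears a formal negative charge. The partner in each member is an alkyne with a triple bond C9-C3, in which C9 is the terminal carbon and carries a hydrogen, and C3 carries a methylene carbon. Two bonds form in both reactions: C2-C9 and O4-C3. As drawn, no bond breaks. C2-S8 drops to a single bond, and C9-C3 is drawn as a double bond in the product. The one group that is changed stands on the methylene carbon. In the oxazol-2-yl member it is an oxazole ring, attached through the ring carbon between its oxygen and its nitrogen; in the trifluoromethoxy member it is a trifluoromethoxy group, attached through its oxygen. That group sits on neither C3 nor C9: the methylene carbon lies between it and C3, an atom that gains a bond. Each product has a five-membered ring of C2, S8, O4, C3 and C9 with no formal charges, and the changed group stays on the methylene carbon at C3. C2 is a stereocentre there, with methyl, propyl, S8 and C9 as its four substituents.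

The two barriers have one kind of zero: the separated molecules; each structure is the one optimised in the gas phase, and the solvent model is laid on it by a single point; all barriers here are electronic energies from one level, B3LYP-D3(BJ)/def2-SVP; which barrier is the lower is said only for gaps over 1.0 kcal/mol.

In the gas phase, the oxazol-2-yl member has a barrier of 12.9 kcal/mol and the trifluoromethoxy member one of 10.6 kcal/mol; the gap is 2.3 kcal/mol, and the lower barrier is the trifluoromethoxy member's.

The barriers in a conductor-like polarizable continuum model of toluene are 14.7 kcal/mol for the oxazol-2-yl member and 12.7 kcal/mol for the trifluoromethoxy member; the trifluoromethoxy member's is the lower by 2.0 kcal/mol.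

The barriers move by +1.8 kcal/mol for the oxazol-2-yl member and by +2.1 kcal/mol for the trifluoromethoxy member between the gas phase and the conductor-like model of toluene; taken as the trifluoromethoxy member's barrier less the oxazol-2-yl member's, the gap is -2.3 kcal/mol in the gas phase and -2.0 kcal/mol in the conductor-like model of toluene, a move of 0.3 kcal/mol.

For the 562 pairs counted in this class, which 457 reactions make up, the same change of medium moves a barrier by 1.6 kcal/mol in the median and a pair's gap by 0.2 kcal/mol, sizes without sign; eight of ten gaps move by 0.5 kcal/mol or less; 276 of the pairs have a gap that is called in the gas phase: in the conductor-like model of toluene the order is kept in 243 of these, turned round in none and too close to call in 33; this pair is among those counted.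

With a further pair of the class in view, take the gap in the gas phase as the estimate of the gap in the conductor-like model of toluene, usually to within 0.5 kcal/mol; a barrier by itself moves by 1.6 kcal/mol in the median, at least twice as far as a gap (0.2 kcal/mol); these numbers leave aside how near the continuum model comes to the truth.

This pair's gap moves by 0.3 kcal/mol, within the 0.5 kcal/mol that eight of ten keep; the trifluoromethoxy member has the lower barrier in the gas phase and in the conductor-like model of toluene alike: the order holds.

How often such an estimate holds was counted on some computed cases of the class; for further cases it may hold less often.

A basis as small as def2-SVP describes oxidised sulfur poorly. On the same geometries the more reliable ωB97M-V/def2-TZVP gives gas-phase barriers of 22.8 kcal/mol for the oxazol-2-yl member and 20.7 kcal/mol for the trifluoromethoxy member.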